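`CO/[CH:9]=[CH:3]/CCC/[CH:1]=[C:8](\F)[CH:2]=[CH2:7]`

Fluorine sits on C8, an inner carbon of the conjugated chain C7, C2, C8, C1, and C1 carries a tether of three methylene groups that ends at C3. C3 is doubly bonded to C9, and C9 bears a methoxy group. The step as drawn is `CO/[CH:9]=[CH:3]/CCC/[CH:1]=[C:8](\F)[CH:2]=[CH2:7]>>CO[C@@H:9]1[CH2:7][CH:2]=[C:8](F)[C@@H:1]2CCC[C@H:3]21`. As drawn, from left to right, this step is an intramolecular Diels-Alder reaction. Two bonds form, C7-C9 and C1-C3. C9-C3 drops to a single bond, and so do C7-C2 and C8-C1, while C2-C8 rises to a double bond. The drawn product has a five-membered ring fused to a six-membered ring, with fluorine on a doubly bonded carbon next to the fusion and the methoxy group next to the other fusion carbon.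

The forecaster reasoned that the methoxy group should make the C9-C3 double bond electron-rich, and that neither fluorine nor the tether should activate the chain from C7 to C1. It thought this mismatch should push the barrier up, but it also reasoned that the tether should remove the cost of bringing the two partners together. The forecaster reasoned that C3 should be the nucleophilic end of that double bond. It expected C1-C3 to change first, and it expected C7-C9 to trail. It expected both bonds to form at one transition state with no intermediate. The forecaster expected that transition state to sit midway between reactant and product.

Here the level is B3LYP-D3(BJ)/def2-SVP in the gas phase, energies are told in electronic energy and a barrier is measured from the minimum at the reactant end of the path, save where something else is named. Throughout, by bond order is meant the Wiberg bond order in the IAO basis, by charge the IAO charge. The bonds to watch are C7-C9 and C1-C3. The point at 2% of the stretch of the path in which the bonds change has an electronic energy at B3LYP-D3(BJ)/def2-SVP in the gas phase of 15.9 kcal/mol above the minimum at the reactant end of the path, with 2.71 Å for C7-C9 (bond order 0.05), 2.58 Å for C1-C3 (0.05).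

Where does the transition state lie? The transition state lies at 45% of the stretch of the path in which the bonds change. The blind forecast that the transition state would be central does not hold: judged by how far the bond changes have come at the transition state, 38% on average (under 40% early, over 60% late), the transition state is early; the per cent of the stretch says where it lies on the way, which is another measure. The calculation has the ring fusion trans at this saddle point.

How high is the barrier? The calculation gives a barrier that comes to 33.9 kcal/mol in electronic energy above the minimum at the reactant end of the path at ωB97M-V/def2-TZVP//B3LYP-D3(BJ)/def2-SVP in the gas phase. The path itself has a barrier that comes to 29.2 kcal/mol in electronic energy above the minimum at the reactant end of the path at B3LYP-D3(BJ)/def2-SVP in the gas phase. The blind forecast of 27.0 kcal/mol for the barrier in electronic energy above the minimum at the reactant end of the path at B3LYP-D3(BJ)/def2-SVP in the gas phase lies 2.2 kcal/mol under the calculated value.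

Do C1-C3 and C7-C9 change one after the other? The blind forecast that C1-C3 would change before C7-C9 along the path does not hold: along the path C1-C3 and C7-C9 change together. C1-C3 reaches half of its change at 51% of the stretch of the path in which the bonds change, and C7-C9 reaches half of its change at 53% of that stretch. C1-C3 and C7-C9 are about equally far along at the transition state. The blind forecast that the path would run in one stage holds: along the path the bonds change in one stage.

Next, C7-C9 and C1-C3 once more: the point at 100% of the stretch of the path in which the bonds change has an electronic energy at B3LYP-D3(BJ)/def2-SVP in the gas phase of 11.9 kcal/mol below the minimum at the reactant end of the path, with 1.67 Å for C7-C9 (bond order 0.93), 1.63 Å for C1-C3 (0.92). At 100% of that stretch the path is not yet at its end: the energy there lies 16.4 kcal/mol above the minimum at the product end of the path. The step has a reaction energy of -28.3 kcal/mol in electronic energy between the minima at the two ends of the path at B3LYP-D3(BJ)/def2-SVP in the gas phase.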